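`C[c:9]1[n:2][n:3](-c2cccnc2)[c:7](=O)[o:6]1`

Reading the drawing: on the left side a methyl group sits on C9, a pyridine ring sits on N3 through one of its ring carbons, and a carbonyl oxygen sits on C7: `C[c:9]1[n:2][n:3](-c2cccnc2)[c:7](=O)[o:6]1>>C[C:9]#[N+:2][N-:3]c1cccnc1.O=[C:7]=[O:6]`.

As drawn, from left to right, this step is a loss of carbon dioxide from a 1,3,4-oxadiazol-2(3H)-one to a nitrile imine.

The left side is one molecule: a five-membered ring of two carbons, two nitrogens and one oxygen, carrying no formal charges. The ring oxygen is O6, bound to C9 and to C7. The right side is two molecules. One is carbon dioxide, built from C7, O6 and the carbonyl oxygen. The other is the nitrile imine, drawn as an open chain of C9, N2 and N3, with a formal plus charge on N2 and a formal minus charge on N3. Two bonds break: C9-O6 and N3-C7. Cutting these takes the ring apart at two places, one on each side of the C7-O6 unit. No bond is new between atoms that stand apart on the left side. C9-N2 rises to a triple bond, and C7-O6 rises to a double bond. N3, the atom that gives up C7, is the one with the pyridine ring and the minus charge. C9, the atom that gives up O6, is the one with the methyl group.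

Both reaction energies are taken between the separate, relaxed molecules of the two sides, the reactant side's energy being taken off the product side's; the class is one in which one molecule becomes two; geometries, harmonic frequencies and energies are all computed at B3LYP-D3(BJ)/def2-SVP in the gas phase; each species counts as an ideal gas at 1 atm, 298.15 K.

In electronic energy the reaction energy is 44.0 kcal/mol, in free energy 27.3 kcal/mol: this step's correction comes to -16.7 kcal/mol.

One molecule ends as two, so vibration has turned into free motion: the entropy term alone comes to -14.1 kcal/mol; the remaining -2.6 kcal/mol of the correction comes from zero-point energy and thermal enthalpy.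

Whatever the class, over 8,144 computed steps in which one molecule becomes two, the largest with 24 non-hydrogen atoms, the corrections centre on a median of -15.1 kcal/mol, with four in five between -17.1 kcal/mol and -13.3 kcal/mol; without a class to go by, the estimate is the electronic reaction energy less 15.1 kcal/mol, give or take 2.0 kcal/mol. The margin is too narrow for some kinds of splitting, though, which take off about 18 kcal/mol.

Within the class, over 111 counted steps, the correction has its median at -16.4 kcal/mol; -16.9 kcal/mol to -15.7 kcal/mol holds four of five; the step told here stands inside that range.

To estimate the reaction energy in free energy of a further step of this class, take 16.4 kcal/mol off its electronic reaction energy and allow 0.7 kcal/mol, as far as that range reaches from the median; what the margin covers is the correction's spread, not the error of a reaction energy.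

For this step the coarser estimate is 28.9 kcal/mol, the computed value 27.3 kcal/mol: 1.6 kcal/mol away, inside the coarser rule's margin of 2.0 kcal/mol.

By the class's median, 44.0 kcal/mol less 16.4 kcal/mol, the estimate for this step is 27.6 kcal/mol: a gap of 0.3 kcal/mol to the computed 27.3 kcal/mol, inside the class's margin of 0.7 kcal/mol; the nearer estimate is the class's.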